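Student: How high is the barrier when `C=C1N[C@H](O)[C@]1(C)O` turns into `C=C1N[C@@H]1C(C)(O)O`, and what does the saddle point look like?

Tutor: Let me take you through it the way a forecaster did who saw only the drawn structures. The forecaster pictured a double migration in one event, with two groups exchanging places on neighbouring carbons. Here is the labelled reaction, so that you can check the bookkeeping yourself: `C=[C:9]1N[C@H:3]([OH:6])[C@:8]1(C)O>>C=[C:9]1N[C@@H:3]1[C:8](C)(O)[OH:6]`. In the reactant C9, the ring carbon that carries the exocyclic methylene group, is bonded to C8, and the hydroxyl oxygen O6 is bonded to C3. In the product C9 is bonded to C3 and O6 to C8. So C8-C9 breaks and C3-O6 breaks, while C3-C9 forms and C8-O6 forms. The four reacting atoms make a ring of four at the transition state. The ring of four atoms that holds the nitrogen in the reactant is a ring of three in the product, and C8 then stands outside the ring with two hydroxyl groups and a methyl group.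

The forecaster reasoned that exchanging two single bonds at once would be costly, since both migrating atoms would be partly bonded to two centres with nothing much in the way of charge separation to help. It thought the hydroxyl group on C8 and the nitrogen lone pair might help somewhat, but it expected the barrier to stay a demanding one. The forecaster concluded that the transition state would be central. It expected the carbon-oxygen bond to be stretched to a point between bonded and non-bonded. It expected the carbon-carbon bond to be stretched somewhat further, since the forecaster thought such bonds are longer to begin with and that the migrating carbon would bridge both centres.

Now to what the calculation gives for the geometry. The saddle point shows lengths of 1.92 Å for C3-C9 and 2.16 Å for C8-O6 and 2.59 Å for C8-C9 and 1.83 Å for C3-O6 at the transition state. To judge how much bonding stands behind these distances we need a definition: by bond order is meant the Wiberg bond order in the IAO basis, by charge the IAO charge, at B3LYP-D3(BJ)/def2-SVP on the data set's geometries. For the two breaking bonds, the bond order of C8-C9 at the transition state, 0.12, is smaller than that of C3-O6, 0.43. For the two forming bonds, the bond order of C8-O6 at the transition state, 0.22, is smaller than that of C3-C9, 0.37. Expressed as shares of each bond's change: C8-C9 stands at 87% of its change in bond order at the transition state, and C3-O6 stands at 57% of its change in bond order. The forming pair comes next: C3-C9 stands at 37% of its change in bond order, and C8-O6 stands at 22% of its change in bond order. Over the whole set, on average the four forming and breaking bonds stand at 51% of their change in bond order. The charges there are 0.41 e on C8 and -0.68 e on O6.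

You asked about the height, and for that a convention is needed: energies are given in electronic energy at B3LYP-D3/TZVP in the gas phase, unless something else is named, and a barrier is counted from the reactant as the data set optimised it on its own. The RGD1 data set reports no path followed from this saddle point at a DFT level; it assigned the saddle point to this reaction with a trained classifier; the energies, at B3LYP-D3/TZVP, are the set's own, and the bond orders and charges are ours, at B3LYP-D3(BJ)/def2-SVP on the set's geometries. The calculation gives a 90.4 kcal/mol barrier in electronic energy at B3LYP-D3/TZVP in the gas phase (above the reactant as the data set optimised it on its own). Between the two sides it gives a 13.9 kcal/mol reaction energy in electronic energy at B3LYP-D3/TZVP in the gas phase (between the molecules of the two sides, each as the data set optimised it on its own). For the way back it gives a reverse barrier in electronic energy at B3LYP-D3/TZVP in the gas phase (above the product as the data set optimised it on its own) that comes to 76.5 kcal/mol.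

That leaves the comparison, item by item. On the position of the saddle point: the blind forecast that the transition state would be central holds: the saddle point is central. On the carbon-oxygen bond that breaks: the blind forecast of 1.95 Å for C3-O6 at the transition state is 0.12 Å longer than the calculated value and counts as a hit. On the carbon-carbon bond that breaks: the forecast of 2.05 Å for C8-C9 is 0.54 Å shorter than the calculated value. On the height: the blind forecast of 47.0 kcal/mol for the barrier in electronic energy at B3LYP-D3/TZVP in the gas phase (above the reactant as the data set optimised it on its own) lies 43.4 kcal/mol under the calculated value.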